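In `C1CC[CH:1]=[C:5]([CH:2]=[CH2:6])C1.c1ccc([CH:8]=[S:3])cc1>>c1ccc([C@@H:8]2[C@@H:1]3CCCC[C:5]3=[CH:2][CH2:6][S:3]2)cc1`, two bonds form, C1-C8 and C6-S3.

The step drawn here, read from left to right, is a hetero-Diels-Alder reaction of a diene with a thiocarbonyl compound.

On the left stands the diene `[CH2:6]=[CH:2][C:5]1=[CH:1]CCCC1`, a six-membered carbocycle with one ring double bond, C1-C5, and a vinyl group on C5, whose two carbons are C2 and C6. C1 bears one hydrogen, C5 bears none, C2 bears one, and C6 is a methylene end. Its partner `[S:3]=[CH:8]c1ccccc1` is thiobenzaldehyde: C8 bears one hydrogen and a phenyl ring and is double-bonded to the sulfur atom S3. On the right stands `[CH:2]1=[C:5]2CCCC[C@H:1]2[C@@H:8](c2ccccc2)[S:3][CH2:6]1`, a fused bicycle. Its new six-membered ring runs through C8, C1, C5, C2, C6 and S3, and it shares the C1-C5 bond with the original carbocycle. C1-C8 joins the ring carbon of the diene to the phenyl-bearing carbon, and C6-S3 joins the methylene end to sulfur, which stands in the ring as a thioether between C8 and C6. C1-C5 drops to a single bond, as do C2-C6 and C8-S3, and C5-C2 rises to a double bond. C1 now carries hydrogen, C5, C8 and a ring methylene group. C8 carries hydrogen, the phenyl ring, C1 and S3. Both are stereocentres, drawn with a defined configuration. C5 is an alkene carbon at the ring fusion.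

Electronic energies in the gas phase are used throughout; each reaction energy is taken between the separate, relaxed molecules of the two sides; the two levels differ in how the energy is computed, not in the structures: the geometries are those of B3LYP-D3(BJ)/def2-SVP. At B3LYP-D3(BJ)/def2-SVP this step's reaction energy is -34.3 kcal/mol; at ωB97M-V/def2-TZVP it is -38.7 kcal/mol; the shift is -4.4 kcal/mol. In this class, with 160 steps counted, the median shift is -3.8 kcal/mol and eight of ten fall between -5.9 kcal/mol and -1.6 kcal/mol; this step is among those counted and lies inside that span. On a further step of the class, the reaction energy at ωB97M-V/def2-TZVP is estimated as the one at B3LYP-D3(BJ)/def2-SVP less 3.8 kcal/mol, usually to within 2.2 kcal/mol, as far as that span reaches from the median; that margin is on the change of level alone; the margin, 2.2 kcal/mol, is more than half of the median's 3.8 kcal/mol: the rule tells which way the reaction energy shifts rather than by how much. On this step: -34.3 kcal/mol less 3.8 kcal/mol gives -38.1 kcal/mol, where ωB97M-V/def2-TZVP gives -38.7 kcal/mol; the two values lie 0.6 kcal/mol apart, inside the margin; if the 3.8 kcal/mol is left out, the gap comes to 4.4 kcal/mol.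

How often such an estimate holds was counted on some computed cases of the class; for further cases it may hold less often.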